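Two cyano groups and a para-chlorophenyl group sit on or next to the reacting atoms of `N#C[C:10]1=[C:4](C#N)[C@:8]2(c3ccc(Cl)cc3)[CH:3]=[CH:5][C@H:2]1[CH2:11][CH2:9]2>>N#C[c:10]1[c:4](C#N)[c:8](-c2ccc(Cl)cc2)[cH:3][cH:5][cH:2]1.[CH2:11]=[CH2:9]`. As drawn, from left to right, this step is a retro-Diels-Alder loss of an alkene from a bicyclooctadiene to an arene.

What does the reactant look like? In `N#C[C:10]1=[C:4](C#N)[C@:8]2(c3ccc(Cl)cc3)[CH:3]=[CH:5][C@H:2]1[CH2:11][CH2:9]2` the two bridgehead carbons, C8 and C2, are joined by three bridges of two carbons each. C8 bears the para-chlorophenyl group and carries no hydrogen. C2 bears one hydrogen and no other group.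

What lies in the three bridges? The first is the C4-C10 double bond, with C4 attached to C8 and C10 attached to C2. Each of these two alkene carbons bears a cyano group, which places one cyano group right next to the aryl-bearing bridgehead. The second bridge is the C3-C5 double bond, with a hydrogen on each carbon, C3 attached to C8 and C5 attached to C2. The third bridge is saturated: two methylene groups, C9 attached to C8 and C11 attached to C2.

Which bonds are lost? Two bonds break, C8-C9 and C2-C11, and these are the two bonds that tie the saturated bridge to the bridgeheads.

What becomes of that bridge? C11-C9 rises to a double bond, and the two carbons leave as ethene, `C=C`.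

What is new in the remaining molecule? In `N#C[c:10]1[cH:2][cH:5][cH:3][c:8](-c2ccc(Cl)cc2)[c:4]1C#N` the six carbons C8, C4, C10, C2, C5 and C3 form a benzene ring. C8-C4, C8-C3, C10-C2 and C2-C5 gain double-bond character, and C4-C10 and C5-C3, the double bonds of the reactant, become bonds of the same ring.

In this class one molecule passes through the saddle point; level, geometries and harmonic frequencies: B3LYP-D3(BJ)/def2-SVP, gas phase; both barriers count from the reactant at its lowest located minimum. Zero-point energy is what a molecule's vibrations keep at absolute zero; a barrier takes in its change from starting point to saddle point. This reaction's barrier: 28.2 kcal/mol in electronic energy, 25.5 kcal/mol with zero-point energy; the correction is -2.7 kcal/mol. Over 113 counted reactions of the class: a median of -2.7 kcal/mol, -3.0 kcal/mol to -2.5 kcal/mol for four in five. For a further reaction of the class: its electronic barrier less 2.7 kcal/mol, margin 0.3 kcal/mol: enough in at least four of five counted reactions. For this reaction the median correction gives 25.5 kcal/mol, the computed barrier 25.5 kcal/mol: a gap of 0.0 kcal/mol, inside the margin.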